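Start from the drawn step, `C[C@H:2]1[CH:3]=[C:9](c2ccccc2F)[CH2:6][C:7]1=[O:8]>>C/[CH:2]=[CH:3]\[C:9](c1ccccc1F)=[CH2:6].[C-:7]#[O+:8]`. The ketone's ring has five atoms: C2, C3, C9, C6 and C7. A methyl group sits on C2, an ortho-fluorophenyl group sits on C9, and C6 is a methylene carbon. C7 carries O8 as a carbonyl group and is bonded to both C2 and C6. On the right, C7 and O8 stand apart as carbon monoxide, so C2-C7 and C6-C7 must both break. C2-C3 rises to a double bond, C9-C6 rises to a double bond, C7-O8 rises to a triple bond, and C3-C9 drops to a single bond. As drawn, from left to right, this step is a cheletropic loss of carbon monoxide from a cyclic ketone to a diene.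

What has to be known next? The origin of the structures comes first: the saddle point and the minima on both sides were optimised at B3LYP-D3(BJ)/def2-SVP in the gas phase, and every other level here is a single point on those geometries. How high is the barrier at the geometry's own level? What does each other level give for this saddle point? How far does each stand from the geometry's own level?

Unless something else is named, an energy here is an electronic energy at B3LYP-D3(BJ)/def2-SVP in the gas phase, and a barrier is counted from the reactant at its lowest located minimum. The calculation finds a barrier in electronic energy above the reactant at its lowest located minimum at B3LYP-D3(BJ)/def2-SVP in the gas phase that comes to 59.1 kcal/mol. A careful reader asks for each further level separately. A first single point yields a barrier in electronic energy above the reactant at its lowest located minimum at B3LYP-D3(BJ)/def2-TZVP//B3LYP-D3(BJ)/def2-SVP in the gas phase that comes to 54.9 kcal/mol. The next one delivers a barrier in electronic energy above the reactant at its lowest located minimum at PBE0-D3(BJ)/def2-SVP//B3LYP-D3(BJ)/def2-SVP in the gas phase that comes to 66.3 kcal/mol. Changing the basis set on that calculation brings a barrier in electronic energy above the reactant at its lowest located minimum at PBE0-D3(BJ)/def2-TZVP//B3LYP-D3(BJ)/def2-SVP in the gas phase that comes to 62.3 kcal/mol. The remaining single point supplies a barrier in electronic energy above the reactant at its lowest located minimum at M06-2X/6-31G(d)//B3LYP-D3(BJ)/def2-SVP in the gas phase that comes to 60.9 kcal/mol.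

What separates the ketone from the two products? For this question the starting value is a reaction energy in electronic energy between the separate, relaxed molecules of the two sides at B3LYP-D3(BJ)/def2-SVP in the gas phase that comes to 33.1 kcal/mol. The first single point offers a reaction energy in electronic energy between the separate, relaxed molecules of the two sides at B3LYP-D3(BJ)/def2-TZVP//B3LYP-D3(BJ)/def2-SVP in the gas phase that comes to 26.5 kcal/mol. Next stands a reaction energy in electronic energy between the separate, relaxed molecules of the two sides at PBE0-D3(BJ)/def2-SVP//B3LYP-D3(BJ)/def2-SVP in the gas phase that comes to 43.3 kcal/mol. The calculation with the changed basis set contributes a reaction energy in electronic energy between the separate, relaxed molecules of the two sides at PBE0-D3(BJ)/def2-TZVP//B3LYP-D3(BJ)/def2-SVP in the gas phase that comes to 37.9 kcal/mol. The list closes with a reaction energy in electronic energy between the separate, relaxed molecules of the two sides at M06-2X/6-31G(d)//B3LYP-D3(BJ)/def2-SVP in the gas phase that comes to 32.0 kcal/mol.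

One question remains open: what is the size and direction of each shift in the barrier? Taking the levels in the order used above, set against B3LYP-D3(BJ)/def2-SVP, B3LYP-D3(BJ)/def2-TZVP//B3LYP-D3(BJ)/def2-SVP lowers the barrier, counted from the reactant at its lowest located minimum, by 4.2 kcal/mol, both in electronic energy in the gas phase. For the next single point, set against B3LYP-D3(BJ)/def2-SVP, PBE0-D3(BJ)/def2-SVP//B3LYP-D3(BJ)/def2-SVP raises the barrier, counted from the reactant at its lowest located minimum, by 7.2 kcal/mol, both in electronic energy in the gas phase. With the basis set changed on that calculation, set against B3LYP-D3(BJ)/def2-SVP, PBE0-D3(BJ)/def2-TZVP//B3LYP-D3(BJ)/def2-SVP raises the barrier, counted from the reactant at its lowest located minimum, by 3.3 kcal/mol, both in electronic energy in the gas phase. Finally, set against B3LYP-D3(BJ)/def2-SVP, M06-2X/6-31G(d)//B3LYP-D3(BJ)/def2-SVP raises the barrier, counted from the reactant at its lowest located minimum, by 1.8 kcal/mol, both in electronic energy in the gas phase.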